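`COC(OC)[C:1](/[CH:3]=[N:6]/C)=[C:2](\C)[CH3:5]`

Three substituents sit on the reacting chain as drawn: a dimethoxymethyl group on C1, a methyl group on C2 next to the methyl carbon C5, and a methyl group on N6. The step as drawn is `COC(OC)[C:1](/[CH:3]=[N:6]/C)=[C:2](\C)[CH3:5]>>COC(OC)/[C:1](=[CH:3]/[NH:6]C)[C:2](C)=[CH2:5]`. As drawn, from left to right, this step is a [1,5] sigmatropic shift of hydrogen from a methyl group, cis to the imine carbon and facing the lone pair of nitrogen, to the nitrogen of a 1-azadiene, giving a dienamine. On the left stands `C/N=C/C(=C(C)C)C(OC)OC`, an open-chain imine whose nitrogen N6 bears no hydrogen and whose carbon C3 bears one. Its second double bond is C2-C1, so C2, C1, C3 and N6 form a chain of four atoms with two double bonds. On the right stands `[CH2:5]=[C:2](C)/[C:1](=[CH:3]\[NH:6]C)C(OC)OC`, the dienamine, a neutral molecule made of the same atoms, now with a hydrogen on nitrogen. Two bonds to hydrogen change: H5-C5 breaks and H5-N6 forms. The double bonds of the chain change places as well. C3-N6 drops to a single bond, which leaves N6 as an amine nitrogen carrying the former H5. C1-C3 rises to a double bond, and C3 keeps its place in the chain as a vinyl carbon attached to nitrogen. C2-C1 drops to a single bond. C5-C2 rises to a double bond, so C5 is left as a methylene end with two hydrogens. For both reaction energies the reactant side's energy is taken off the product side's: a difference between the reactant and the product, each at its lowest located minimum; in this class one molecule becomes another; the geometries, the harmonic frequencies and the energies all come from one level, B3LYP-D3(BJ)/def2-SVP in the gas phase; free energies are for ideal gases at 298.15 K, each species at 1 atm. For this step the calculation gives a reaction energy of 0.7 kcal/mol in electronic energy and of 2.5 kcal/mol in free energy: its correction is +1.8 kcal/mol. By itself the entropy term is +1.1 kcal/mol: no molecule is gained or lost, so little free motion is traded for vibration or back; beside the entropy term stands +0.7 kcal/mol of zero-point energy and thermal enthalpy. Leaving the class aside and counting all 14,077 computed steps in which one molecule becomes another, none larger than 26 non-hydrogen atoms, the corrections have their median at 0.0 kcal/mol; -1.7 kcal/mol to +2.8 kcal/mol holds four in five; for a step whose class is not counted, that gives: the electronic reaction energy as it stands, margin 2.8 kcal/mol. Narrowed to this class (71 counted steps) the median correction is +1.2 kcal/mol and four in five fall between +0.7 kcal/mol and +2.0 kcal/mol; this step's own correction lies inside that range. With the class known, add 1.2 kcal/mol to a further step's electronic reaction energy to get the one in free energy, with a margin of 0.8 kcal/mol, as far as that range reaches from the median; it is the correction's spread that the margin measures: how accurate the reaction energy is at this level is another matter. Worked on this step, the rule by the count of molecules keeps 0.7 kcal/mol; computed: 2.5 kcal/mol; 1.8 kcal/mol apart, inside the count's margin of 2.8 kcal/mol. By the class's median, 0.7 kcal/mol plus 1.2 kcal/mol, the estimate for this step is 1.9 kcal/mol: a gap of 0.6 kcal/mol to the computed 2.5 kcal/mol, inside the class's margin of 0.8 kcal/mol; here the class's rule comes nearer.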